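Study notes, starting at the reactant end of the path, where every bond is still as drawn on the left of this scheme: `C[C:2]#[N+:7][N-:6]c1ccc([N+](=O)[O-])cc1.FC(F)(F)[C:4]#[N:8]>>C[c:2]1[n:7][n:6](-c2ccc([N+](=O)[O-])cc2)[c:4](C(F)(F)F)[n:8]1`. The step drawn here, read from left to right, is a 1,3-dipolar cycloaddition of a nitrile imine to a cyano group.

Left side, slowly. In the nitrile imine, C2 carries the methyl group and is triple-bonded to N7, which has the positive formal charge. N7 is joined to N6, which has the negative formal charge and bears the nitrophenyl ring. In the other reactant, C4 carries the trifluoromethyl group and is triple-bonded to N8.

Now the right side. The methyl group stays on C2, the nitrophenyl ring stays on N6, and the trifluoromethyl group stays on C4. The drawn product has a five-membered ring of three nitrogen atoms and two carbon atoms. Two bonds form: C2-N8 and N6-C4. No bond breaks in the drawing. The ring takes C2, N7 and N6 from the nitrile imine, and C4 and N8 from the other reactant. Going round it, the atoms run C2, N7, N6, C4, N8 and back to C2. Worth writing that sequence down, I mix these atoms up. The drawing says nothing about energies along the path, and that part has to come from the calculation.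

Conventions for everything that comes next: unless something else is named, an energy here is an electronic energy at B3LYP-D3(BJ)/def2-SVP in the gas phase and a barrier is counted from the complex of the two partners. Also, the bond orders are of Wiberg's kind, in the IAO basis.

The atoms to watch along the path are the pairs C2 and N8, N6 and C4. 24% of the way along the stretch of the path in which the bonds change, the electronic energy at B3LYP-D3(BJ)/def2-SVP in the gas phase lies 7.0 kcal/mol above the complex of the two partners; C2-N8 measures 2.24 Å (bond order 0.19), N6-C4 measures 2.26 Å (0.20).

Where does the transition state lie? The transition state lies at 27% of the stretch of the path in which the bonds change.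

How high does that saddle point stand? The calculation gives a 7.1 kcal/mol barrier above the complex of the two partners, in electronic energy at B3LYP-D3(BJ)/def2-SVP in the gas phase. Beside it stands an 8.7 kcal/mol barrier above the complex of the two partners, in electronic energy at ωB97M-V/def2-TZVP//B3LYP-D3(BJ)/def2-SVP in the gas phase.

How far have the two new bonds come at the saddle point? Early or late is judged here by the bond orders: on average the two forming bonds have come 17% of their way at the transition state (early under 40%, late over 60%), which makes it early; the place on the way, in per cent of the stretch, is a second measure. Along the path the bonds change in one stage.

And past the saddle point, what do C2-N8 and N6-C4 look like? 76% of the way along the stretch of the path in which the bonds change, the electronic energy at B3LYP-D3(BJ)/def2-SVP in the gas phase lies 30.1 kcal/mol below the complex of the two partners; C2-N8 measures 1.54 Å (bond order 1.02), N6-C4 measures 1.75 Å (0.84).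

Note: the point at 76% of that stretch is not the path's end: its energy stands 43.1 kcal/mol above the minimum at the product end of the path. For the whole step the calculation finds a -73.2 kcal/mol reaction energy between the minima at the two ends of the path, in electronic energy at B3LYP-D3(BJ)/def2-SVP in the gas phase.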